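I start with the drawn structures. The diene `F/[CH:1]=[CH:8]/[CH:3]=[CH2:5]` carries a fluorine on C1, and its other end, C5, is a plain methylene end. The quinone `O=C1C=C(F)C(=O)[CH:9]=[CH:6]1` has two ring double bonds. One bears a fluorine. The other, C9-C6, bears only hydrogens, and each of its carbons sits next to a carbonyl group. That is the bond that reacts.

I commit to the bond changes. C5-C9 forms. C1-C6 forms. C3-C8 rises to a double bond. C5-C3, C8-C1 and C9-C6 each drop to a single bond. The reacting atoms form a ring of six atoms, and the approach is exo. The product is `O=C1C=C(F)C(=O)[C@H]2CC=C[C@H](F)[C@@H]12`.

What would one expect for the energies? The forecaster reasoned that the two carbonyl groups and the remote fluorine make the quinone a strongly electron-poor partner. The forecaster judged the fluorine on the diene to be roughly neutral for reactivity. It reasoned that the exo approach should place the barrier slightly above that of an ordinary quinone addition. For the reaction energy, the forecaster argued that trading two pi bonds for two sigma bonds should release much energy. It thought that lost conjugation in the quinone and the cis-fused product would temper this.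

Now I need a convention: energies are given in electronic energy at ωB97M-V/def2-TZVP//B3LYP-D3(BJ)/def2-SVP in the gas phase, unless something else is named, and a barrier is counted from the separated molecules. The calculation gives a barrier of 16.9 kcal/mol in electronic energy above the separated molecules at ωB97M-V/def2-TZVP//B3LYP-D3(BJ)/def2-SVP in the gas phase. The blind forecast of 17.0 kcal/mol for the barrier in electronic energy above the separated molecules at ωB97M-V/def2-TZVP//B3LYP-D3(BJ)/def2-SVP in the gas phase was 0.1 kcal/mol too high, which counts as a hit. On the energy of the whole step, the blind forecast of -30.0 kcal/mol for the reaction energy in electronic energy between the separate, relaxed molecules of the two sides at ωB97M-V/def2-TZVP//B3LYP-D3(BJ)/def2-SVP in the gas phase was 15.7 kcal/mol too high.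

Next I change the kind of energy, one at a time. With zero-point energy I get a barrier of 18.6 kcal/mol in electronic energy with zero-point energy above the separated molecules at ωB97M-V/def2-TZVP//B3LYP-D3(BJ)/def2-SVP in the gas phase. The enthalpy version is a barrier of 17.8 kcal/mol in enthalpy above the separated molecules at ωB97M-V/def2-TZVP//B3LYP-D3(BJ)/def2-SVP in the gas phase. Then free energy: the same saddle point stands at a barrier of 32.0 kcal/mol in free energy (harmonic, 1 atm) above the separated molecules at ωB97M-V/def2-TZVP//B3LYP-D3(BJ)/def2-SVP in the gas phase. Treating the low modes differently leaves a barrier of 32.6 kcal/mol in free energy (low modes after Grimme, 1 atm) above the separated molecules at ωB97M-V/def2-TZVP//B3LYP-D3(BJ)/def2-SVP in the gas phase. The standard state of a free energy fixes the reference concentration or pressure at which every species is counted. At the molar standard state I find a barrier of 30.1 kcal/mol in free energy (harmonic, 1 M) above the separated molecules at ωB97M-V/def2-TZVP//B3LYP-D3(BJ)/def2-SVP in the gas phase.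

Last, the starting point of the count. The two partners form a complex, and from it the computed climb is a barrier of 19.1 kcal/mol in electronic energy above the complex of the two partners at ωB97M-V/def2-TZVP//B3LYP-D3(BJ)/def2-SVP in the gas phase.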